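The question: what changes in `C[Si](C)(C)/[CH:4]=[CH:5]/[CH2:7][SiH3:1]>>C[Si](C)(C)[C@@H:4]([CH:5]=[CH2:7])[SiH3:1]`, and how far apart do the step's barriers lie in two kinds of calculation? The step drawn here, read from left to right, is a 1,3-silyl shift of an allylsilane.

The bond to be made is Si1-C4 and the bond to be broken is Si1-C7. In the same step, C7-C5 rises to a double bond and C5-C4 drops to a single bond.

The reactant is a chain of three carbons, C4, C5 and C7, with a silicon group at each end. C4 and C5 are joined by the double bond and each bears one hydrogen; C5 is joined to C7 by a single bond. C4 also carries a trimethylsilyl group, a silicon atom with three methyl groups. C7 is a methylene carbon with two hydrogens, and it carries Si1, the silicon of the silyl group, which bears three hydrogens. As drawn, the trimethylsilyl group and C7 stand trans across the double bond, and the molecule has no stereocentre.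

Si1 is the atom that changes partner: it passes from one end of the chain to the other and keeps its three hydrogens. The trimethylsilyl group stays on C4, and no bond to hydrogen changes. Neither side of the arrow holds a ring.

In the product, C4 is a stereocentre, drawn as one configuration, and bears one hydrogen, the trimethylsilyl group, the silyl group and C5. The new double bond between C5 and C7 ends the chain, and C7 is now a terminal methylene carbon with no silicon on it.

Geometries from B3LYP-D3(BJ)/def2-SVP; on them electronic energies in the gas phase, barriers from the reactant at its lowest located minimum. From B3LYP-D3(BJ)/def2-SVP to ωB97M-V/def2-TZVP this step's barrier goes from 48.1 kcal/mol to 46.1 kcal/mol: by -2.0 kcal/mol. The 138 steps of its class computed alike show -1.5 kcal/mol in the median for that change, eight of ten between -2.7 kcal/mol and 0.0 kcal/mol: this step lies inside that span. The barrier at B3LYP-D3(BJ)/def2-SVP with the class's median added came within 1.5 kcal/mol of the barrier at ωB97M-V/def2-TZVP in eight of ten or more of these steps: allow for as much on a next step of the class. For this step the sum is 46.6 kcal/mol and the barrier at ωB97M-V/def2-TZVP 46.1 kcal/mol: 0.5 kcal/mol apart, within the allowance; with nothing added the two barriers lie 2.0 kcal/mol apart; this step is itself among the 138 steps counted.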